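`Cl[C:1]#[N+:4][O-:5].CC[CH:8]=[S:2]`

Let us start at C1, the one position that changes: we try chloro, bromo, vinyl, hydrogen and trifluoromethyl there, and everything else stays as it is. Take the chloro member as drawn: `Cl[C:1]#[N+:4][O-:5].CC[CH:8]=[S:2]>>CC[C@H:8]1[O:5][N:4]=[C:1](Cl)[S:2]1`. All five share the partner `CC[CH:8]=[S:2]`, which brings S2 and C8. The other reactant offers the chain C1, N4, O5, with the varied group on C1. We draw two new bonds on the board: C1-S2 forms and O5-C8 forms. S2-C8 drops to a single bond. In all five members the reacting atoms form a ring of five atoms at the transition state.

Now what differs. The group sits directly on C1, the atom that takes the new bond to S2. We write the reactants side by side. Two carry a halogen on C1: chloro `[O-:5][N+:4]#[C:1]Cl` and bromo `[O-:5][N+:4]#[C:1]Br`. Two attach a carbon to C1: vinyl `C=CC#[N+][O-]` and trifluoromethyl `[O-][N+]#CC(F)(F)F`. And the hydrogen member `C#[N+][O-]` has a hydrogen atom there.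

Three questions go on the board. How high is the barrier for each member? Which other quantity changes along with it? How far have the new bonds come at the transition state?

Let us take the heights first. For the energies, the level is ωB97M-V/def2-TZVP//B3LYP-D3(BJ)/def2-SVP in the gas phase and the energies are given in electronic energy, unless something else is named; a barrier is counted from the separated molecules. In rising order of the barrier in electronic energy above the separated molecules at ωB97M-V/def2-TZVP//B3LYP-D3(BJ)/def2-SVP in the gas phase: the chloro member, 1.0 kcal/mol; the bromo member, 2.1 kcal/mol, and the vinyl member, 2.4 kcal/mol, about the same; the trifluoromethyl member, 3.7 kcal/mol; the hydrogen member, 4.9 kcal/mol.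

Next we read the right-hand side of the reaction. The ring product, here `CC[C@H:8]1[O:5][N:4]=[C:1](Cl)[S:2]1` for the chloro member, has C1 bonded to S2 and doubly bonded to N4, and C8 bonded to O5. In rising order of the reaction energy in electronic energy between the separate, relaxed molecules of the two sides at ωB97M-V/def2-TZVP//B3LYP-D3(BJ)/def2-SVP in the gas phase: the chloro member, -58.5 kcal/mol; the bromo member, -55.9 kcal/mol; the trifluoromethyl member, -54.4 kcal/mol; the vinyl member, -50.5 kcal/mol; the hydrogen member, -49.1 kcal/mol. Does the reaction energy go along with the barrier here?

Among the five members, in eight of the nine pairs that differ in both, the lower barrier in electronic energy above the separated molecules at ωB97M-V/def2-TZVP//B3LYP-D3(BJ)/def2-SVP in the gas phase goes with the lower reaction energy between the separate, relaxed molecules of the two sides, in the other one with the higher.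

We turn now to the two new bonds at the saddle point. For these and for the charges further on, bond orders are Wiberg bond orders in the IAO basis and charges are IAO charges, at B3LYP-D3(BJ)/def2-SVP. The transition state is early in all five members. How far have C1-S2 and O5-C8 come in the chloro member? C1-S2 has made 19% of its change in bond order at the transition state of the chloro member, and O5-C8 has made 16% of its change in bond order. C1-S2 and O5-C8 are about equally far along at the transition state of the chloro member. Beside it we write the hydrogen member, where C1-S2 has made 26% of its change in bond order at the transition state of the hydrogen member, and O5-C8 has made 21% of its change in bond order.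

That leaves the charges, and we begin on C1, the atom that carries the group. In rising order of the charge on C1 at the transition state: the hydrogen member, -0.13 e, and the bromo member, -0.12 e, about the same; the chloro member, -0.06 e, and the trifluoromethyl member, -0.05 e, about the same; the vinyl member, 0.05 e. Does the charge on C1 go along with the barrier?

Among the five members, in five of the seven pairs that differ in both, the lower barrier in electronic energy above the separated molecules at ωB97M-V/def2-TZVP//B3LYP-D3(BJ)/def2-SVP in the gas phase goes with the more positive charge on C1 at the transition state, in the other two with the more negative: the two do not go one way together; in two further pairs the barrier differs though that charge does not.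

The other end of the new bond at C1 is S2. Here we write down a charge of -0.06 e on S2 at the transition state of the chloro member, a charge of -0.06 e on S2 at the transition state of the bromo member and a charge of -0.08 e on S2 at the transition state of the vinyl member. The remaining two members bring a charge of -0.05 e on S2 at the transition state of the hydrogen member and a charge of -0.01 e on S2 at the transition state of the trifluoromethyl member. Does the charge on S2 go along with the barrier?

Among the five members, in four of the five pairs that differ in both, the lower barrier in electronic energy above the separated molecules at ωB97M-V/def2-TZVP//B3LYP-D3(BJ)/def2-SVP in the gas phase goes with the more negative charge on S2 at the transition state, in the other one with the less negative; in four further pairs the barrier differs though that charge does not.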